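Look at the five-membered ring on the left of this step, and at what hangs on it: `O=[c:1]1[o:2][c:8](-c2ccc(-c3ccccc3F)o2)[n:4][s:9]1>>O=[C:1]=[O:2].Fc1ccccc1-c1ccc([C:8]#[N+:4][S-:9])o1`. As drawn, from left to right, this step is a loss of carbon dioxide from a 1,3,4-oxathiazol-2-one to a nitrile sulfide.

What sits on C8? You find a furan ring, joined through a ring carbon next to the furan oxygen. The other carbon next to that oxygen bears a phenyl ring, and that phenyl ring has a fluorine on the carbon beside the link. What sits on C1? An exocyclic carbonyl oxygen, which carries no label, and the ring neighbours O2 and S9. Walk the ring once: C1, O2, C8, N4, S9, and back to C1.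

Now the right-hand side, which has two molecules. Which one holds C1? Carbon dioxide: C1 bound to O2 and to the carbonyl oxygen. The second molecule is the nitrile sulfide, an open chain running from the furan through C8 and N4 to S9.

Which bonds are gone? C8-O2 breaks and S9-C1 breaks, and those two cuts split the ring into the two molecules. Which bonds are new? Between atoms that were apart, none: every bonded pair on the right is already a bonded pair on the left. C1-O2 rises to a double bond. C8-N4 stands as a triple bond on the right. The formal charges are new as well: N4 carries a plus and S9 a minus, and S9 is a chain end, bound to N4 alone.

Electronic energies in the gas phase are used throughout; both levels are run on one set of geometries, from B3LYP-D3(BJ)/def2-SVP; each reaction energy is taken between the separate, relaxed molecules of the two sides. At M06-2X/def2-TZVP this step's reaction energy is 17.2 kcal/mol; at ωB97M-V/def2-TZVP it is 21.9 kcal/mol; that is a shift of +4.7 kcal/mol. Among the 261 steps counted for this class, shifts run from +4.4 kcal/mol to +5.0 kcal/mol in eight cases of ten, with a median of +4.7 kcal/mol; this step is among those counted and lies inside that span. For a further step in this class, the class's rule gives that step's reaction energy at ωB97M-V/def2-TZVP as the one at M06-2X/def2-TZVP plus 4.7 kcal/mol, with a margin of 0.3 kcal/mol, that span's farthest reach from its median; the margin is on the shift between the two levels alone, not on how accurate either level is. On this step 17.2 kcal/mol plus 4.7 kcal/mol gives 21.9 kcal/mol, which is the value computed at ωB97M-V/def2-TZVP to the tenth.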